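Which bonds have to be made and broken in `C[Si](C)(C)c1ccc[c:3]([O:6][C:5](C)=[S:4])c1>>C[Si](C)(C)c1ccc[c:3]([S:4][C:5](C)=[O:6])c1`, and what sits at the reacting atoms? The step drawn here, read from left to right, is a 1,3 shift of an aryl group from oxygen to sulfur in O-aryl thiono compounds. The bond to be made is C3-S4 and the bond to be broken is C3-O6: C3 passes from O6 to S4. The reactant is a thiono ester: C5 carries a methyl group, is double-bonded to S4 and single-bonded to O6, and O6 is bonded to the ring at C3. The ring is a benzene ring; C3 is one of its six carbons, bears no hydrogen, and has two ring carbons as neighbours. A trimethylsilyl group stands meta to C3, with one ring carbon between its point of attachment and C3. The product is a thioester of acetic acid: C5 carries the methyl group, is double-bonded to O6 and single-bonded to S4, and S4 is bonded to the ring at C3. Between the two sides, O6-C5 rises to a double bond and C5-S4 drops to a single bond. In the reactant S4 is terminal, bonded to C5 alone; in the product O6 is the terminal atom, and S4 bridges C5 and C3. The comparison is of electronic energies in the gas phase; reaction energies are differences between the reactant and the product, each at its lowest located minimum; one set of geometries, optimised at B3LYP-D3(BJ)/def2-SVP, serves both levels. This step's reaction energy is -10.9 kcal/mol at M06-2X/def2-TZVP and -12.0 kcal/mol at ωB97M-V/def2-TZVP, a shift of -1.1 kcal/mol. Among the 253 steps counted for this class, the same change of level shifts the reaction energy by -1.2 kcal/mol in the median, by -1.5 kcal/mol to -1.1 kcal/mol in eight of ten; among those counted, this step lies at the upper end of that span. Given a further step of the class, take 1.2 kcal/mol off the value at M06-2X/def2-TZVP, and the result estimates that step's reaction energy at ωB97M-V/def2-TZVP, with a margin of 0.3 kcal/mol, as far as that span reaches from the median; such a margin covers the move from one level to the other and says nothing of the error left at the second. This step by the rule: -10.9 kcal/mol less 1.2 kcal/mol comes to -12.1 kcal/mol, where ωB97M-V/def2-TZVP gives -12.0 kcal/mol; the difference, 0.1 kcal/mol, is inside the margin; taken over unchanged, the value at M06-2X/def2-TZVP would lie 1.1 kcal/mol from the one at ωB97M-V/def2-TZVP.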